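I start from the drawing: `CO[C:8]([O:6][CH2:9][C:2](c1ccco1)=[CH2:1])=[S:7]>>CO[C:8](=[O:6])[S:7][CH2:1][C:2](c1ccco1)=[CH2:9]`. C8 carries a methoxy group, O6 and a doubly bonded S7. O6 is tied to the methylene carbon C9. C9 is bonded to C2. C2 bears the furan ring and the terminal methylene carbon C1.

What has to change? S7-C1 forms and O6-C9 breaks. C8-O6 rises to a double bond and S7-C8 drops to a single bond. C9-C2 rises to a double bond and C2-C1 drops to a single bond. The step drawn here, read from left to right, is a [3,3] rearrangement of an O-allylic thiono compound to the S-allylic thiolo compound, drawn as one step.

Now I fix the structures. The saddle point and the minima on both sides were optimised at B3LYP-D3(BJ)/def2-SVP. Every other level here is a single point on those geometries. At the saddle point the reacting atoms form a ring of six atoms, in the chair shape.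

Two questions stay open. How high is the barrier at each level? What reaction energy comes with it?

I need a convention now: unless something else is named, an energy here is an electronic energy at B3LYP-D3(BJ)/def2-SVP in the gas phase and a barrier is counted from the reactant at its lowest located minimum. I begin where the geometries came from. The step there has a barrier of 27.0 kcal/mol at B3LYP-D3(BJ)/def2-SVP in the gas phase, in electronic energy, above the reactant at its lowest located minimum. Beside it I note a reaction energy of -16.4 kcal/mol at B3LYP-D3(BJ)/def2-SVP in the gas phase, in electronic energy, between the reactant and the product, each at its lowest located minimum.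

Now I take the dispersion term away. That leaves a barrier of 29.9 kcal/mol at B3LYP/def2-SVP//B3LYP-D3(BJ)/def2-SVP in the gas phase, in electronic energy, above the reactant at its lowest located minimum. For the two ends of the step I write down a reaction energy of -14.7 kcal/mol at B3LYP/def2-SVP//B3LYP-D3(BJ)/def2-SVP in the gas phase, in electronic energy, between the reactant and the product, each at its lowest located minimum. At B3LYP-D3(BJ)/def2-SVP, in electronic energy, the D3(BJ) dispersion term lowers the barrier, counted from the reactant at its lowest located minimum, by 2.9 kcal/mol.

I keep the basis set and change the functional. Next comes a barrier of 30.1 kcal/mol at PBE0-D3(BJ)/def2-SVP//B3LYP-D3(BJ)/def2-SVP in the gas phase, in electronic energy, above the reactant at its lowest located minimum. With it goes a reaction energy of -16.2 kcal/mol at PBE0-D3(BJ)/def2-SVP//B3LYP-D3(BJ)/def2-SVP in the gas phase, in electronic energy, between the reactant and the product, each at its lowest located minimum. In electronic energy in the gas phase, the change from B3LYP-D3(BJ)/def2-SVP to PBE0-D3(BJ)/def2-SVP//B3LYP-D3(BJ)/def2-SVP raises the barrier, counted from the reactant at its lowest located minimum, by 3.1 kcal/mol.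

Now the basis set changes as well, and I take the two remaining levels in turn. The calculation gives a barrier of 32.2 kcal/mol at M06-2X/6-311+G(d,p)//B3LYP-D3(BJ)/def2-SVP in the gas phase, in electronic energy, above the reactant at its lowest located minimum. I pair that with a reaction energy of -16.3 kcal/mol at M06-2X/6-311+G(d,p)//B3LYP-D3(BJ)/def2-SVP in the gas phase, in electronic energy, between the reactant and the product, each at its lowest located minimum. In electronic energy in the gas phase, the change from B3LYP-D3(BJ)/def2-SVP to M06-2X/6-311+G(d,p)//B3LYP-D3(BJ)/def2-SVP raises the barrier, counted from the reactant at its lowest located minimum, by 5.2 kcal/mol.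

One level is left. For this step I read a barrier of 32.2 kcal/mol at ωB97X-D/def2-TZVP//B3LYP-D3(BJ)/def2-SVP in the gas phase, in electronic energy, above the reactant at its lowest located minimum. Its partner is a reaction energy of -18.2 kcal/mol at ωB97X-D/def2-TZVP//B3LYP-D3(BJ)/def2-SVP in the gas phase, in electronic energy, between the reactant and the product, each at its lowest located minimum. In electronic energy in the gas phase, the change from B3LYP-D3(BJ)/def2-SVP to ωB97X-D/def2-TZVP//B3LYP-D3(BJ)/def2-SVP raises the barrier, counted from the reactant at its lowest located minimum, by 5.2 kcal/mol.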